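`C[c:1]1[n:9][cH:3][c:8](N)[nH:2]1`

The bond to make is C1-C3 and the bond to break is N2-C1, in the reaction `C[c:1]1[n:9][cH:3][c:8](N)[nH:2]1>>[H]/[N:2]=[C:8](\N)[CH:3]1[N:9]=[C:1]1C`. A carbon-carbon bond forms, an aromatic carbon-nitrogen bond breaks, two aromatic carbon-nitrogen bonds become double bonds, an aromatic carbon-carbon bond becomes a single bond and an aromatic carbon-nitrogen bond becomes a single bond: this step and the other members of its class, steps that start from one molecule, taken from two public data sets and computed anew, share this pattern of bonds. In the steps of one class the same bonds change and the same ones share an atom; the members have at most 9 non-hydrogen atoms.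

The starting material is a substituted imidazole, a five-membered ring of three carbons and two nitrogens. C1 stands between the ring nitrogens N2 and N9 and carries a methyl group. N2 carries a hydrogen. C3 sits next to N9 and carries a hydrogen. C8 sits between C3 and N2 and carries an amino group. C1 and C3 share N9 as a neighbour, and the new C1-C3 bond spans that nitrogen. C8-C3 drops to a single bond, and C3-N9 drops to a single bond. N2-C8 rises to a double bond, and C1-N9 rises to a double bond.

What comes out is an azirine, a three-membered ring of two carbons and one nitrogen, with an amidine group on one ring carbon. In the new ring, C1 now bears N9, C3 and the methyl group. C3 bears C1, N9, its hydrogen and, outside the ring, C8. C8 is now the amidine carbon, with N2 as its imine nitrogen, and N2 ends the chain with its one hydrogen.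

In this class one molecule passes through the saddle point; its barriers here are measured from the minimum at the reactant end of the path, at B3LYP-D3(BJ)/def2-SVP, on that level's own geometries and harmonic frequencies, the gas ideal at 1 atm, 298.15 K. The Gibbs free energy of activation is the electronic barrier plus the changes in zero-point energy and thermal enthalpy, plus the entropy term, which is minus the temperature times the change in entropy. In electronic energy the barrier is 93.2 kcal/mol, in free energy 89.1 kcal/mol: this step's correction comes to -4.1 kcal/mol. One molecule keeps its translation and nearly all its rotation: the entropy term alone comes to -0.7 kcal/mol. 51 steps counted for the class: a median correction of -4.2 kcal/mol, four in five between -5.1 kcal/mol and -3.2 kcal/mol; this step's correction lies inside that range. A margin of 1.0 kcal/mol around the electronic barrier less 4.2 kcal/mol took in at least four in five of these steps: keep it for a further step. Here: 93.2 kcal/mol less 4.2 kcal/mol leaves 89.0 kcal/mol, against 89.1 kcal/mol computed: 0.1 kcal/mol apart, inside the margin.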